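How far apart do two kinds of calculation put the barrier of this step, and what is there to allow for on a next step of the same sort?

Begin with the groups that sit on the reacting atoms in the step as drawn, `C[C:4](C)([N:7]=[C:2](N)N)[OH:3]>>C[C:4](C)=[N:7][C:2](N)(N)[OH:3]`. Steps of two public data sets, computed anew, with the same pattern of forming, breaking and order-changing bonds between the same elements make up its class. In the reactant, `C[C:4](C)([OH:3])[N:7]=[C:2](N)N`, C4 bears two methyl groups, the hydroxyl group of O3 and N7, and it carries no hydrogen. N7 is the one link between the two reacting carbons: a single bond joins it to C4, a double bond joins it to C2, and it carries no hydrogen either. C2 bears two amino groups beside N7, and these three nitrogens on one carbon make the reactant a guanidine. O3 is bonded to C4 alone and carries one hydrogen. Neither species has a formal charge.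

The step takes O3 from one carbon to the other across N7. The C4-O3 bond breaks and the C2-O3 bond forms. The C2-N7 bond drops to a single bond, and the C4-N7 bond rises to a double bond. O3 keeps its hydrogen, and no bond to hydrogen changes anywhere in the step. At the saddle point the reacting atoms C2, N7, C4 and O3 form a ring of four atoms. New in the product, `C[C:4](C)=[N:7][C:2](N)(N)[OH:3]`, are the double bond from C4 to N7, which leaves C4 with its two methyl groups besides, and the bond from C2 to O3, which gives C2 four single bonds: to the two amino groups, to the hydroxyl group and to N7.

Geometries from B3LYP-D3(BJ)/def2-SVP; on them electronic energies in the gas phase, barriers from the minimum at the reactant end of the path. The barrier of this step: 69.0 kcal/mol at M06-2X/def2-TZVP; 64.7 kcal/mol at ωB97M-V/def2-TZVP; the move, -4.3 kcal/mol. In its class, 72 steps computed alike, the same change comes to -3.7 kcal/mol in the median and to between -4.5 kcal/mol and -2.5 kcal/mol in eight of ten: this step lies inside that span. What to allow for on a next step of this class computed alike: 1.2 kcal/mol around the barrier at M06-2X/def2-TZVP with the class's median added, as in eight of ten or more of these steps. For this step too the sum came within the allowance: 65.3 kcal/mol, 0.6 kcal/mol from its barrier at ωB97M-V/def2-TZVP; with nothing added the two barriers lie 4.3 kcal/mol apart; this step is itself among the 72 steps counted.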